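`COC[C@@H:4]([CH3:2])[O:3][C:9](SC)=[S:7]>>COC[CH:4]=[CH2:2].CS[C:9](=[O:3])[SH:7]`

`CS[C:9](=[S:7])[O:3][C@@H:4](C(C)(C)C)[CH3:2]>>CS[C:9]([SH:7])=[O:3].CC(C)(C)[CH:4]=[CH2:2]`

One class holds both reactions shown: taken from left to right as drawn, either one is a Chugaev elimination.

Same in both: one molecule on the left-hand side, two on the right-hand side, and the same named atoms carrying the bonds that change. Left-hand side, for my own reference: C4 carries O3 and the methyl carbon C2, H2 sits on C2, and O3 leads on to C9, which has a double bond to S7 and a methylthio group. Right-hand side: one molecule is an alkene with its double bond between C2 and C4; the other is built on C9, with O3 double-bonded to it and the former H2 now on S7. That second molecule is identical for both members. New on the right: H2-S7 forms. Gone from the left: H2-C2 breaks and C4-O3 breaks. Drawn bond orders change too: C2-C4 rises to a double bond, O3-C9 rises to a double bond, and C9-S7 drops to a single bond. The one changed group stands on C4: a methoxymethyl group in the methoxymethyl member, a tert-butyl group in the tert-butyl member. On both sides it sits directly on C4, an atom whose bonds change, and on the right it ends up on the alkene.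

Two reaction energies within 1.0 kcal/mol of each other are too close to call; otherwise the more negative one is named as the lower; for both members the reaction energy is taken between the separate, relaxed molecules of the two sides, right-hand side less left-hand side; the level B3LYP-D3(BJ)/def2-SVP and the gas phase are common to the four reaction energies; neither kind of energy has structures of its own: structures and harmonic frequencies are those of B3LYP-D3(BJ)/def2-SVP; the conditions behind a free energy are an ideal gas at 1 atm for each molecule, and 298.15 K; one molecule ends as two in both reactions: translation and rotation are gained at the cost of vibration, a gain of entropy that the free energy counts and the electronic energy does not.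

In electronic energy the reaction energy of the methoxymethyl member is 18.6 kcal/mol and that of the tert-butyl member 14.6 kcal/mol; the two differ by 4.0 kcal/mol, with the tert-butyl member the lower.

In free energy, 0.8 kcal/mol is computed as the reaction energy of the methoxymethyl member, -3.1 kcal/mol as that of the tert-butyl member: a difference of 3.9 kcal/mol, and the tert-butyl member lies lower.

The tert-butyl member's reaction energy less the methoxymethyl member's equals the energy of an exchange on paper, in which the tert-butyl member's reaction runs forwards and the methoxymethyl member's backwards.

On going from electronic energy to free energy the reaction energy of the methoxymethyl member shifts by -17.8 kcal/mol, the one of the tert-butyl member by -17.7 kcal/mol; the difference was -4.0 kcal/mol and becomes -3.9 kcal/mol: a change of 0.1 kcal/mol.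

For this class the count runs over 75 pairs, which draw on 92 reactions: a reaction energy shifts by 18.4 kcal/mol in the median, a difference by 0.6 kcal/mol (sizes only); eight in ten differences change by 0.9 kcal/mol at most; for the 61 pairs that can be ranked in electronic energy, the ranking in free energy is the same in 57, reversed in none and too close to call in 4; that count includes this pair.

In the case of one more pair from this class, no correction is applied: the difference in electronic energy is taken over in free energy, and eight times out of ten that misses by 0.9 kcal/mol or less; of the 61 ranked pairs the ranking survives in 57; for a single reaction energy the median shift is 18.4 kcal/mol, two times the difference's 0.6 kcal/mol or more; whether the harmonic treatment is right in itself, these counts do not say.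

This pair: a change of 0.1 kcal/mol in the difference, within the 0.9 kcal/mol that covers eight pairs in ten; the ranking is the same both times: the tert-butyl member lies lower in electronic energy and in free energy.

How often such an estimate holds was counted on some computed cases of the class; for further cases it may hold less often.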